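Which groups sit on the reacting atoms? Both molecules carry theirs directly on the atoms that react, as the drawing shows: `C/[CH:5]=[CH:4]\O.C[C:1](=O)[C:6](N)=O>>C[C:1](=O)[C@H:5](C)[C@H:4](O)[C:6](N)=O`. The bonds that change in this step: two carbon-carbon bonds form, a carbon-carbon bond breaks and a carbon-carbon double bond becomes a single bond; the members of its class, steps that start from two molecules, drawn from a public data set and recomputed here, share this pattern. Membership goes by the changing bonds and by which of them share an atom, not by what else the molecules bear; the largest member has 10 non-hydrogen atoms.

What is each molecule? The one holding C4 and C5 is an enol. Its double bond C4-C5 links C4, which bears a hydroxyl group and one hydrogen, to C5, which bears a methyl group and one hydrogen, and the hydroxyl and methyl groups stand cis across that bond as drawn. The other molecule holds two carbonyl carbons side by side, joined by the single bond C6-C1. C1 is a ketone carbon bearing a methyl group, and C6 is the carbon of a primary amide.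

Which bonds change? C6-C1 breaks. C1-C5 forms, joining the ketone carbon to the methyl-bearing carbon of the enol. C6-C4 forms, joining the amide carbon to the hydroxyl-bearing carbon. C4-C5 drops to a single bond.

How do the reacting atoms stand at the saddle point? C1, C5, C4 and C6 form a ring of four atoms there.

What is new in the product? The two new bonds give an open run of four carbons: C1, C5, C4, C6. The ketone carbon C1 and the amide carbon C6 stand at its ends; C5 bears a methyl group and C4 a hydroxyl group, each with one hydrogen, and both are stereocentres as drawn.

One level throughout, B3LYP-D3(BJ)/def2-SVP, gas phase, geometries and harmonic frequencies included; in this class two molecules meet at the saddle point; each barrier is taken from the separated molecules. No vibration is ever at rest; what all of them keep at absolute zero is the zero-point energy, and its change enters the barrier. This step's barrier: 45.6 kcal/mol in electronic energy, 47.0 kcal/mol with zero-point energy; the correction is +1.4 kcal/mol. The class is counted over 186 steps: their median correction is +0.9 kcal/mol, and four in five of them fall between +0.1 kcal/mol and +1.5 kcal/mol; the step told here lies inside that range. The rule to carry over: electronic barrier plus 0.9 kcal/mol gives the barrier with zero-point energy, within 0.8 kcal/mol for at least four in five counted steps. The rule's answer for this step is 46.5 kcal/mol, the calculated barrier 47.0 kcal/mol; they part by 0.5 kcal/mol: inside the margin.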